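In `CC(=O)[C:3](C)=[N+:4]=[N-:6]` the carbon C3 carries a methyl group and a carbonyl group with a methyl group of its own, and a double bond joins C3 to N4, which is joined in turn to the terminal nitrogen N6. N4 bears the positive formal charge and N6 the negative one. In `C[CH:5]=[S:1]` the carbon C5 carries a methyl group and a hydrogen, and a double bond joins it to the sulfur S1.

Which bonds change when these two molecules meet? The reaction as drawn is `CC(=O)[C:3](C)=[N+:4]=[N-:6].C[CH:5]=[S:1]>>CC(=O)[C@:3]1(C)[N:4]=[N:6][C@H:5](C)[S:1]1`. The step drawn here, read from left to right, is a 1,3-dipolar cycloaddition of a diazo compound to a thiocarbonyl group. C3-S1 forms and N6-C5 forms, and these two new bonds close a ring of five atoms: C3, N4, N6, C5 and S1. C3-N4 drops to a single bond, and S1-C5 drops to a single bond. In the product, C3 still holds its methyl and carbonyl groups, and C5 still holds its methyl group.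

How high is the saddle point on the way to this ring? And is that height one number, or does it depend on the kind of energy quoted? Unless something else is named, an energy here is an electronic energy at ωB97M-V/def2-TZVP on geometries from B3LYP-D3(BJ)/def2-SVP in the gas phase and a barrier is counted from the separated molecules. On that footing, the step has a 5.4 kcal/mol barrier above the separated molecules, in electronic energy at ωB97M-V/def2-TZVP//B3LYP-D3(BJ)/def2-SVP in the gas phase.

What does zero-point energy do to that figure? With it counted, the step shows a 6.9 kcal/mol barrier above the separated molecules, in electronic energy with zero-point energy at ωB97M-V/def2-TZVP//B3LYP-D3(BJ)/def2-SVP in the gas phase.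

And the enthalpy? Here the calculation finds a 6.1 kcal/mol barrier above the separated molecules, in enthalpy at ωB97M-V/def2-TZVP//B3LYP-D3(BJ)/def2-SVP in the gas phase.

What becomes of the height in free energy? This kind of energy gives the step a 20.3 kcal/mol barrier above the separated molecules, in free energy (harmonic, 1 atm) at ωB97M-V/def2-TZVP//B3LYP-D3(BJ)/def2-SVP in the gas phase. Going from electronic energy to free energy (harmonic, 1 atm) at B3LYP-D3(BJ)/def2-SVP in the gas phase raises the barrier, counted from the separated molecules, by 14.9 kcal/mol.

Does the treatment of the low modes alter that free energy? With the other treatment, the step has a 20.3 kcal/mol barrier above the separated molecules, in free energy (low modes after Grimme, 1 atm) at ωB97M-V/def2-TZVP//B3LYP-D3(BJ)/def2-SVP in the gas phase.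

What remains is the standard state. A standard state fixes the concentration or pressure to which a free energy refers, and for dissolved molecules that reference is a fixed concentration of each species. For that reference, the step has an 18.4 kcal/mol barrier above the separated molecules, in free energy (harmonic, 1 M) at ωB97M-V/def2-TZVP//B3LYP-D3(BJ)/def2-SVP in the gas phase. Beside it stands an 18.4 kcal/mol barrier above the separated molecules, in free energy (low modes after Grimme, 1 M) at ωB97M-V/def2-TZVP//B3LYP-D3(BJ)/def2-SVP in the gas phase.

Where does the step lead?

The step has a reaction energy that comes to -16.7 kcal/mol between the minima at the two ends of the path, in electronic energy at B3LYP-D3(BJ)/def2-SVP in the gas phase.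

The same step shows a reaction energy that comes to -24.2 kcal/mol between the minima at the two ends of the path, in electronic energy at ωB97M-V/def2-TZVP//B3LYP-D3(BJ)/def2-SVP in the gas phase.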